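`CS[C@@H:7]([CH2:8][CH:1]=[CH2:6])[CH:3]=[CH2:4]>>CS/[CH:7]=[CH:3]/[CH2:4][CH2:6][CH:1]=[CH2:8]`

`CC(C)[C@@H:7]([CH2:8][CH:1]=[CH2:6])[CH:3]=[CH2:4]>>CC(C)/[CH:7]=[CH:3]/[CH2:4][CH2:6][CH:1]=[CH2:8]`

Each of the two reactions drawn here, read from left to right, is a Cope rearrangement.

Notes to self: the skeleton is the same in both. Each reactant is an open chain of six carbons, in the order C6, C1, C8, C7, C3, C4, with a double bond at each end (C6-C1 and C3-C4) and a stereocentre at C7. In both reactions, C6-C4 forms and C8-C7 breaks. C1-C8 rises to a double bond, and so does C7-C3, while C6-C1 and C3-C4 each drop to a single bond. One group differs, and it sits on C7, an atom of the breaking bond: the methylthio member carries a methylthio group there, attached through sulfur, and the isopropyl member carries an isopropyl group. Each product is again an open chain, C8, C1, C6, C4, C3, C7, with a terminal double bond at C8-C1 and a trans double bond at C3-C7, and C7 still bears the group.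

The barriers are given in electronic energy, in the gas phase; no lower barrier is named where the two lie within 1.0 kcal/mol; both members' barriers are counted from the reactant at its lowest located minimum; each structure is the one optimised at B3LYP-D3(BJ)/def2-SVP, whatever the level of its energy.

The barriers at B3LYP-D3(BJ)/def2-SVP are 33.2 kcal/mol for the methylthio member and 31.7 kcal/mol for the isopropyl member: the isopropyl member has the lower barrier, by 1.5 kcal/mol.

The methylthio member comes to a barrier of 39.2 kcal/mol at ωB97M-V/def2-TZVP, the isopropyl member to one of 37.9 kcal/mol: the isopropyl member has the lower barrier, by 1.3 kcal/mol.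

The methylthio member's barrier moves by +6.0 kcal/mol from B3LYP-D3(BJ)/def2-SVP to ωB97M-V/def2-TZVP, the isopropyl member's by +6.2 kcal/mol; taken as the isopropyl member's barrier less the methylthio member's, the gap is -1.5 kcal/mol at B3LYP-D3(BJ)/def2-SVP and -1.3 kcal/mol at ωB97M-V/def2-TZVP, a move of 0.2 kcal/mol.

With 249 pairs of 192 reactions of this class counted, 7.7 kcal/mol is the median size of a barrier's move and 0.7 kcal/mol that of a gap's; eight of ten gaps move by 1.4 kcal/mol or less; the order that is called at B3LYP-D3(BJ)/def2-SVP, in 150 pairs, stands at ωB97M-V/def2-TZVP in 126, is turned round in none and is too close to call in 24; this pair is among those counted.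

For a further pair of this class, what the gap is at B3LYP-D3(BJ)/def2-SVP serves as the estimate at ωB97M-V/def2-TZVP, and eight of ten stay within 1.4 kcal/mol of that; a single barrier is another matter: its median move, 7.7 kcal/mol, is at least twice the gap's, 0.7 kcal/mol; how true either level is lies outside these numbers.

This pair's gap moves by 0.2 kcal/mol, within the allowance of 1.4 kcal/mol; and the order stands: the lower barrier is the isopropyl member's at B3LYP-D3(BJ)/def2-SVP and at ωB97M-V/def2-TZVP.

How often such an estimate holds was counted on some computed cases of the class; for further cases it may hold less often.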